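`O=c1o[c:9](-c2ccccc2)[cH:3][cH:1][cH:8]1.[CH:5]#[CH:7]>>O=C1O[C@@:9]2(c3ccccc3)[CH:3]=[CH:1][C@@H:8]1[CH:5]=[CH:7]2`

`O=c1o[c:9](-c2ccccc2)[cH:3][cH:1][cH:8]1.Cl[C:5]#[CH:7]>>O=C1O[C@@:9]2(c3ccccc3)[CH:3]=[CH:1][C@@H:8]1[C:5](Cl)=[CH:7]2`

Read from left to right, both reactions drawn here are of one class: each is a Diels-Alder reaction of a 2-pyrone with an alkyne.

The hydrogen member has a hydrogen on C5 of the alkyne, and the chloro member has a chlorine on that same carbon; everything else in the two drawings is alike. Both start from one pyrone, a six-membered ring of five carbons and one oxygen. Its ring oxygen is bonded to C9, which bears a phenyl group, and to the carbonyl carbon, which is bonded to C8. The run C9, C3, C1, C8 is the diene. The other partner is acetylene in the hydrogen member and chloroacetylene in the chloro member, with C5 and C7 joined by the triple bond and a hydrogen on C7 in both.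

Two bonds form: C8-C5 at one end of the diene and C9-C7 at the other. No bond breaks as drawn. C3-C9 and C8-C1 drop to single bonds, C1-C3 rises to a double bond, and C5-C7 goes from a triple to a double bond. The changed group therefore stands directly on a reacting atom: C5 gains the bond to C8.

Each product is a bridged lactone whose carbon ring has six atoms and two double bonds. The bridge of carbonyl carbon and ring oxygen links C8 to C9. In the chloro member's product, the chlorine stands on the double bond C5-C7.

One set of geometries, from B3LYP-D3(BJ)/def2-SVP, serves both levels; at 1.0 kcal/mol or less a gap counts as too close to call; every barrier below is an electronic energy in the gas phase; both members' barriers are counted from the separated molecules.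

At M06-2X/def2-TZVP one finds a barrier of 23.1 kcal/mol for the hydrogen member and of 24.7 kcal/mol for the chloro member; the gap is 1.6 kcal/mol, and the lower barrier is the hydrogen member's.

At ωB97M-V/def2-TZVP the calculation gives 22.8 kcal/mol for the hydrogen member and 23.7 kcal/mol for the chloro member; the gap, 0.9 kcal/mol, is too close to call.

Going from M06-2X/def2-TZVP to ωB97M-V/def2-TZVP, the barrier of the hydrogen member moves by -0.3 kcal/mol, that of the chloro member by -1.0 kcal/mol; the gap, the chloro member's barrier less the hydrogen member's, goes from +1.6 kcal/mol to +0.9 kcal/mol: a move of 0.7 kcal/mol.

Among 533 counted pairs that 315 reactions of the class form, the same change of level moves a barrier by 0.5 kcal/mol in the median and a pair's gap by 0.3 kcal/mol, sizes without sign; eight of ten gaps move by 0.6 kcal/mol or less; among the 319 pairs with a called gap at M06-2X/def2-TZVP the order is the same at ωB97M-V/def2-TZVP for 273, the other way round for none and too close to call for 46; the count takes in this pair too.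

Should a further pair of this class come up, what the gap is at M06-2X/def2-TZVP serves as the estimate at ωB97M-V/def2-TZVP, and eight of ten stay within 0.6 kcal/mol of that; a single barrier moves further, though by less than twice as much: 0.5 kcal/mol in the median against 0.3 kcal/mol; the 0.6 kcal/mol comes from the spread of the gaps' moves and says nothing of the error of either level.

Here the gap moves by 0.7 kcal/mol, which is beyond the allowance of 0.6 kcal/mol; and the order that is called at M06-2X/def2-TZVP cannot be called at ωB97M-V/def2-TZVP.

How often such an estimate holds was counted on some computed cases of the class; for further cases it may hold less often.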